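The ring of atoms in which the bonds change belongs to the saddle point of this reaction, drawn with its labels as `FC(F)(F)[C:3]#[N+:8][O-:9].O=C1CCC[CH:4]=[C:6]1F>>O=C1CCC[C@H:4]2[C:3](C(F)(F)F)=[N:8][O:9][C@@:6]12F`. At that saddle point the reacting atoms C3, N8, O9, C6 and C4 form a ring of five atoms. Three of these atoms come from the left-hand partner, a short chain: C3 carries the trifluoromethyl group and is drawn with a triple bond to N8, and N8 is drawn with a single bond to O9. N8 bears a formal positive charge and O9 a formal negative one. The other two atoms come from a six-membered ring, in which C4 and C6 are joined by a double bond. C4 carries one hydrogen and is attached to a run of three methylene groups; C6 carries the fluorine and is attached to the ketone carbon. The ends of the chain are C3 and O9, and the ends of the double bond are C4 and C6, so two pairings are open to them. The product shows the one taken here: C3 is joined to C4, and O9 to C6, the carbon that bears fluorine. On the right-hand side the formal charges are gone, C3 is drawn with a double bond to N8, and C4 and C6 are joined by a single bond. The product therefore holds a new five-membered ring, fused to the six-membered ring along the bond between C4 and C6. Every atom on the left appears on the right, and C4 and C6 are drawn with a defined configuration in the product. How high is the barrier to this step?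

Energies are electronic, at B3LYP-D3(BJ)/def2-SVP; the barrier is counted from the complex of the two partners; each number in a solvent rests on single points at the gas-phase geometries and is set against the gas phase; 0.5 kcal/mol or less counts as about the same. The calculation finds a barrier of 13.5 kcal/mol in the gas phase for this saddle point. With the conductor-like model, acetonitrile raises the barrier by 0.1 kcal/mol; toluene leaves it unchanged to the tenth of a kcal/mol: both count as about the same as in the gas phase. The ketone carbon beside C6 is bonded to the same atoms on both sides of the arrow. With SMD, acetonitrile raises the barrier by 0.4 kcal/mol; toluene raises it by 0.7 kcal/mol: the first counts as about the same as in the gas phase. C6 keeps its fluorine throughout the step, and C4 keeps its hydrogen. The two continuum models part most for toluene: SMD gives a barrier 0.7 kcal/mol higher than the conductor-like model. Charges are IAO charges. The labelled atoms are C3 with its trifluoromethyl group, N8 and O9 of the chain, and C4 and C6 of the drawn double bond: C3-C4 and O9-C6 form, C3-N8 drops to a double bond, and C4-C6 drops to a single bond. At the transition state the labelled atoms bear 0.12 e less charge, signs aside, than at the reactant end of the path. Of every 100 steps computed alike whose labelled atoms bear over 0.10 e less charge, signs aside, at the transition state, acetonitrile in the conductor-like model lowers the barrier in 31, leaves it about the same in 36 and raises it in 33: this step is one of the 36 with about the same barrier; in SMD acetonitrile leaves this step's barrier about the same.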